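Problem. I am given the rearrangement `[H]/N=[C:1](/[N:2]=[C:4](C)C)[O:3]C>>C[O:3][C:4](C)(C)[N:2]=[C:1]=N`, with one molecule on each side. How high is the barrier, and what is the reaction energy? Unless something else is named, an energy here is an electronic energy at B3LYP-D3/TZVP in the gas phase, and a barrier is counted from the reactant as the data set optimised it on its own. The energies are the RGD1 data set's own, at B3LYP-D3/TZVP; the set assigned the saddle point to this reaction with a trained classifier and reports no path followed from it at a DFT level; bond orders and charges are ours, at B3LYP-D3(BJ)/def2-SVP on the data set's geometries.

I read the reactant. C1 carries an imine nitrogen with its hydrogen, the methoxy oxygen O3, and N2. N2 is doubly bonded to C4, and C4 carries two methyl groups. I read the product. O3 is bonded to C4 and to its methyl group. C4 carries two methyl groups and holds N2 by a single bond. N2 is doubly bonded to C1, and C1 is doubly bonded to the outer nitrogen.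

So the methoxy group changes its carbon. C4-O3 forms. C1-O3 breaks. C4-N2 drops to a single bond. C1-N2 rises to a double bond. No hydrogen changes its partner in the labelled bonds.

Which atoms make up the reacting ring? I count them: C1, N2, C4, O3. C1 is bonded to N2, N2 to C4, and O3 bridges the two carbons. That is a ring of four atoms at the saddle point.

How is O3 held between the two carbons there? The calculation gives lengths of 1.91 Å for C4-O3 and 1.71 Å for C1-O3 at the transition state.

How much bonding does each contact carry? I need a definition before I quote anything: the charges are IAO charges and the bond orders are of Wiberg's kind, in the IAO basis, at B3LYP-D3(BJ)/def2-SVP on the data set's geometries. With that, the calculation gives a bond order of 0.42 for C4-O3 at the transition state and a bond order of 0.54 for C1-O3. On each bond's share of its change: C4-O3 stands at 44% of its change in bond order, and C1-O3 stands at 46% of its change in bond order.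

What about the two bonds at N2? The calculation gives a bond order of 1.26 for C4-N2 and a bond order of 1.44 for C1-N2.

Where does the saddle point sit between the two sides? By the calculation, the two forming and breaking bonds have made 45% of their change in bond order on average, and the transition state is central.

How is charge spread over the bridge? The calculation puts a charge of -0.42 e on O3 at the transition state, with a charge of 0.38 e on C4 and a charge of 0.40 e on C1.

I turn to the energies. How high is the climb with a four-atom ring and an oxygen shared by two carbons? The calculation gives a barrier of 47.5 kcal/mol in electronic energy at B3LYP-D3/TZVP in the gas phase (above the reactant as the data set optimised it on its own).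

How do the two sides compare? Each has two double bonds among carbon and nitrogen and one carbon-oxygen bond to the skeleton; the drawing alone does not rank them. The calculation gives a reaction energy of 3.6 kcal/mol in electronic energy at B3LYP-D3/TZVP in the gas phase (between the molecules of the two sides, each as the data set optimised it on its own).

And the way back? The calculation gives a 43.8 kcal/mol reverse barrier in electronic energy at B3LYP-D3/TZVP in the gas phase (above the product as the data set optimised it on its own).

Answer: a barrier of 47.5 kcal/mol in electronic energy at B3LYP-D3/TZVP in the gas phase (above the reactant as the data set optimised it on its own); a reaction energy of 3.6 kcal/mol in electronic energy at B3LYP-D3/TZVP in the gas phase (between the molecules of the two sides, each as the data set optimised it on its own).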